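What actually changes between the two sides of `FC(F)(F)C[C:5](CC(F)(F)F)=[O+:1][O-:9].C[SH:8]>>C[S:8][C:5](CC(F)(F)F)(CC(F)(F)F)[O:1][OH:9]`?

Two bonds have to be made, C5-S8 and O9-H8, and one has to be broken, S8-H8. The step drawn here, read from left to right, is an addition of the S-H bond of a single thiol molecule across a carbonyl oxide, computed in the gas phase.

Start on the left with the carbonyl oxide, `[O-:9][O+:1]=[C:5](CC(F)(F)F)CC(F)(F)F`. Its central carbon, C5, has three neighbours: O1, joined to it by a double bond, and two methylene carbons, each of which carries a trifluoromethyl group. O1 holds a formal positive charge and is joined by a single bond to the terminal atom O9, which holds a formal negative charge. The second molecule, `C[SH:8]`, is methanethiol, in which S8 carries a methyl group and H8.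

On the right stands one neutral molecule, `C[S:8][C:5](CC(F)(F)F)(CC(F)(F)F)[O:1][OH:9]`, which contains every atom of the two reactants. H8 passes from S8 to O9, and C5-O1 drops to a single bond. C5 now has four neighbours: S8, O1 and the two methylene carbons. The formal charges on O1 and O9 are gone, and the chain from C5 through O1 to O9 ends in a hydroperoxy group, with H8 at its end. S8 links the methyl group to C5, as the sulfur atom of a thioether.

Electronic energies in the gas phase are used throughout; by reaction energy is meant the difference between the separate, relaxed molecules of the two sides; both levels are run on one set of geometries, from B3LYP-D3(BJ)/def2-SVP. For this step the calculation gives a reaction energy of -44.5 kcal/mol at B3LYP-D3(BJ)/def2-SVP and of -38.3 kcal/mol at B3LYP-D3(BJ)/def2-TZVP: a shift of +6.2 kcal/mol. In this class, with 92 steps counted, shifts run from +5.2 kcal/mol to +7.4 kcal/mol in eight cases of ten, with a median of +6.0 kcal/mol; among those counted, this step lies inside that span. Given a further step of the class, the reaction energy at B3LYP-D3(BJ)/def2-TZVP is estimated as the one at B3LYP-D3(BJ)/def2-SVP plus 6.0 kcal/mol, usually to within 1.4 kcal/mol, as far as that span reaches from the median; the margin tells how well the one level can stand in for the other in this class, not how accurate either is. On this step: -44.5 kcal/mol plus 6.0 kcal/mol gives -38.5 kcal/mol, against -38.3 kcal/mol at B3LYP-D3(BJ)/def2-TZVP; the difference, 0.2 kcal/mol, is inside the margin; taken over unchanged, the value at B3LYP-D3(BJ)/def2-SVP would lie 6.2 kcal/mol from the one at B3LYP-D3(BJ)/def2-TZVP.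

How often such an estimate holds was counted on some computed cases of the class; for further cases it may hold less often.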